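A: Two bonds to account for in `C[O:9][C:2][CH2:4]c1ccc(C(F)(F)F)cc1>>C[O:9]/[CH:2]=[CH:4]/c1ccc(C(F)(F)F)cc1`: H4-C2 forms and H4-C4 breaks.

B: What else can you read off the drawing?

A: C2 has two neighbours, O9 and C4, and carries no hydrogen. C4 carries the ring with its trifluoromethyl group. H4 passes from C4 to C2, and C4-C2 rises to a double bond.

A: As drawn, from left to right, this step is a 1,2-shift of hydrogen in a singlet carbene.

B: How high is the saddle point on that path? And how many different numbers can correctly be called its barrier?

A: First the convention. Unless something else is named, an energy here is an electronic energy at ωB97M-V/def2-TZVP on geometries from B3LYP-D3(BJ)/def2-SVP in the gas phase, and a barrier is counted from the minimum at the reactant end of the path. On that footing, the calculation finds a barrier in electronic energy above the minimum at the reactant end of the path at ωB97M-V/def2-TZVP//B3LYP-D3(BJ)/def2-SVP in the gas phase that comes to 20.7 kcal/mol.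

B: That is the bare electronic energy. Which term comes next?

A: Zero-point energy is the vibrational energy a molecule keeps even in its lowest vibrational state. With it included, the step has a barrier in electronic energy with zero-point energy above the minimum at the reactant end of the path at ωB97M-V/def2-TZVP//B3LYP-D3(BJ)/def2-SVP in the gas phase that comes to 18.8 kcal/mol.

B: And enthalpy?

A: Here the calculation arrives at a barrier in enthalpy above the minimum at the reactant end of the path at ωB97M-V/def2-TZVP//B3LYP-D3(BJ)/def2-SVP in the gas phase that comes to 18.5 kcal/mol.

B: Now free energy.

A: The harmonic treatment yields a barrier in free energy (harmonic, 1 atm) above the minimum at the reactant end of the path at ωB97M-V/def2-TZVP//B3LYP-D3(BJ)/def2-SVP in the gas phase that comes to 19.7 kcal/mol.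

B: What happens when the low modes are handled another way?

A: Grimme's treatment of those modes leaves a barrier in free energy (low modes after Grimme, 1 atm) above the minimum at the reactant end of the path at ωB97M-V/def2-TZVP//B3LYP-D3(BJ)/def2-SVP in the gas phase that comes to 19.2 kcal/mol.

B: Does the standard state enter as well?

A: Switching it in the harmonic case gives a barrier in free energy (harmonic, 1 M) above the minimum at the reactant end of the path at ωB97M-V/def2-TZVP//B3LYP-D3(BJ)/def2-SVP in the gas phase that comes to 19.7 kcal/mol. Grimme's treatment at that standard state gives a barrier in free energy (low modes after Grimme, 1 M) above the minimum at the reactant end of the path at ωB97M-V/def2-TZVP//B3LYP-D3(BJ)/def2-SVP in the gas phase that comes to 19.2 kcal/mol.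

B: Where does the step lead?

A: The step has a reaction energy in electronic energy between the minima at the two ends of the path at ωB97M-V/def2-TZVP//B3LYP-D3(BJ)/def2-SVP in the gas phase that comes to -49.9 kcal/mol. The calculation also shows a reaction energy in electronic energy between the minima at the two ends of the path at B3LYP-D3(BJ)/def2-SVP in the gas phase that comes to -55.6 kcal/mol.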